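Hydroxyl and amino groups sit on the reacting atoms of `C=[CH:5][OH:6].N/[CH:8]=[CH:4]\O>>C=[CH:5][CH:4](O)[CH:8](N)[OH:6]`. Sorted by what happens to the bonds, this step stands with steps that start from two molecules, from a public data set, recomputed alike, in which likewise a carbon-carbon bond forms, a carbon-oxygen bond forms, a carbon-oxygen bond breaks and a carbon-carbon double bond becomes a single bond. Of a structure only the changing bonds, and which of them have an atom in common, decide on membership; 10 non-hydrogen atoms is the largest member's size. One molecule is vinyl alcohol: C5 carries the hydroxyl oxygen O6, one hydrogen and a double bond to an unlabelled methylene carbon. The other is an enol that also bears an amino group: C8 carries the amino nitrogen and one hydrogen, C4 carries a hydroxyl group and one hydrogen, and the two groups stand cis across the C4-C8 double bond as drawn. Each molecule brings one pair of bonded atoms to the step: C5 and O6 from vinyl alcohol, C4 and C8 from the enol. Two bonds form, C4-C5 and C8-O6, and C5-O6 breaks, while C4-C8 drops to a single bond. At the saddle point, C4, C5, O6 and C8 form a ring of four atoms. In the product, C4 bears a vinyl group, its hydroxyl group and one hydrogen, and C8 bears the amino group, the hydroxyl group of O6 and one hydrogen. Electronic energies in the gas phase, barriers from the separated molecules; both levels on geometries from B3LYP-D3(BJ)/def2-SVP. Between M06-2X/def2-TZVP and ωB97M-V/def2-TZVP this step's barrier moves by -2.9 kcal/mol: from 51.8 kcal/mol to 48.9 kcal/mol. Eight of ten of the 179 steps of its class computed alike show a move between -4.1 kcal/mol and -1.7 kcal/mol, with a median of -2.8 kcal/mol: this step lies inside that span. Take the barrier at M06-2X/def2-TZVP of a next step computed alike and add the median of its class; the barrier at ωB97M-V/def2-TZVP should lie within 1.3 kcal/mol of that: the sum lay that near in eight of ten or more of the steps counted. Left as it stands, this step's 51.8 kcal/mol at M06-2X/def2-TZVP lies 2.9 kcal/mol from its barrier at ωB97M-V/def2-TZVP; with the median added the sum reads 49.0 kcal/mol and misses by 0.1 kcal/mol: within the allowance. The 179 steps counted include this step.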